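`CC(C)[C:7](C)=[C:5]=O.FC(F)[CH:3]=[O:2]>>CC(C)[C@:7]1(C)[C:5](=O)[O:2][C@@H:3]1C(F)F`

`CC(C)[C:7](C)=[C:5]=O.CCC[CH:3]=[O:2]>>CCC[C@H:3]1[C@@:7](C)(C(C)C)[C:5](=O)[O:2]1`

Taken from left to right as drawn, the one reaction is a [2+2] cycloaddition of a ketene with a carbonyl compound to a beta-lactone and so is the other.

One group separates the two reactions: C3 carries a difluoromethyl group in the difluoromethyl member and a propyl group in the propyl member. The left-hand side of each reaction holds two molecules. One is the ketene `C[C:7](=[C:5]=O)C(C)C`, in which C7 bears a methyl group and an isopropyl group and is double-bonded to C5, and C5 is double-bonded to its oxygen. The other is a carbonyl compound, in which C3 is double-bonded to O2 and bears one hydrogen and the varied group. The right-hand side of each holds a single molecule, a beta-lactone with a four-membered ring of C3, C7, C5 and O2. Two new bonds stand there: C7-C3 forms and C5-O2 forms. No bond breaks as drawn: C7-C5 drops to a single bond, and C3-O2 drops to a single bond. On both sides the varied group stands directly on C3, an atom whose bonds change. On the left-hand side C3 is bonded to O2 alone among the reacting atoms, and on the right-hand side it is the ring carbon joined to both O2 and C7.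

Structures are not part of the comparison: reactants and products are those optimised at B3LYP-D3(BJ)/def2-SVP for both levels; the four reaction energies are electronic energies, computed for the gas phase; lower means further towards the negative; at 1.0 kcal/mol or less apart, two reaction energies are too close to call; both reaction energies are defined alike: the difference between the separate, relaxed molecules of the two sides, with the left-hand side subtracted.

At M06-2X/def2-TZVP the reaction energy of the difluoromethyl member is -36.6 kcal/mol and that of the propyl member -32.4 kcal/mol: a difference of 4.2 kcal/mol, and the difluoromethyl member lies lower.

The difluoromethyl member has a reaction energy of -38.4 kcal/mol at ωB97M-V/def2-TZVP, the propyl member one of -34.8 kcal/mol; the difluoromethyl member's reaction energy is the lower of the two, by 3.6 kcal/mol.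

Subtracting the difluoromethyl member's reaction energy from the propyl member's gives the energy of a formal exchange: the propyl member's reaction forwards, the difluoromethyl member's backwards.

From M06-2X/def2-TZVP to ωB97M-V/def2-TZVP, -1.8 kcal/mol is the shift of the difluoromethyl member's reaction energy and -2.4 kcal/mol that of the propyl member's; with its sign, the difference is +4.2 kcal/mol before and +3.6 kcal/mol after the change, 0.6 kcal/mol apart.

Within the class (461 counted pairs from 357 reactions), one reaction energy shifts by 1.6 kcal/mol and a pair's difference by 0.3 kcal/mol (median sizes); in eight pairs out of ten the difference changes by 0.5 kcal/mol at most; ranking is possible at M06-2X/def2-TZVP for 388 pairs: at ωB97M-V/def2-TZVP the ranking comes out the same in 384, opposite in none, too close to call in 4; this pair was itself counted.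

Looking ahead to the next pair of this class, the difference at M06-2X/def2-TZVP serves as the estimate at ωB97M-V/def2-TZVP, to within 0.5 kcal/mol eight times out of ten; in 384 of the 388 ranked pairs the lower member stays the same; for a single reaction energy the median shift is 1.6 kcal/mol, two times the difference's 0.3 kcal/mol or more; the accuracy of either level is not what these counts test.

For this pair the rule is off by 0.6 kcal/mol, a miss outside the 0.5 kcal/mol that covers eight pairs in ten; the difluoromethyl member stays the lower member, at M06-2X/def2-TZVP and at ωB97M-V/def2-TZVP.

How often such an estimate holds was counted on some computed cases of the class; for further cases it may hold less often.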